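Question: follow the rearrangement of `C=CCOc1ccc(O)cc1` into `C=CC[C@H]1C=C(O)C=CC1=O` along its computed path, and say where the transition state lies, in which order the two sigma bonds change, and how high the barrier is.

Start at the reactant end, with every bond as drawn. With labels the reactant is `O[c:2]1cc[c:10]([O:4][CH2:3][CH:6]=[CH2:7])[cH:8][cH:11]1`. A benzene ring carries a hydroxyl group on C2 and, across the ring, an ether oxygen O4 on C10. O4 is joined to the methylene carbon C3, C3 to C6, and C6 to the terminal methylene C7 by a double bond. C8 is the ring carbon next to C10 and bears a hydrogen; C11 lies between C8 and C2.

The product, `O[C:2]1=[CH:11][C@H:8]([CH2:7][CH:6]=[CH2:3])[C:10](=[O:4])C=C1`, tells which bonds have to change. C8-C7 forms. O4-C3 breaks. C10-O4 rises to a double bond, so the ether oxygen ends as a carbonyl oxygen. In the allyl chain C3-C6 rises to a double bond and C6-C7 drops to a single bond, so the chain is attached through its other end. C8 becomes a tetrahedral stereocentre that still carries its hydrogen. The atoms O4, C3, C6, C7, C8 and C10 form the six-membered ring of the transition state, whose shape is boat; C11-C2 lies outside that ring.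

Three things are open. Where on the path is the transition state? Does the carbon-oxygen bond go while the carbon-carbon bond comes, or does one of them move ahead? How high is the climb?

Two conventions are needed for the walk. For energies, unless something else is named, an energy here is an electronic energy at B3LYP-D3(BJ)/def2-SVP in the gas phase, and a barrier is counted from the minimum at the reactant end of the path. For the bonds, bond orders are Wiberg bond orders in the IAO basis.

The first stop is on the reactant side of the summit, and the things to look at are the gap from C8 to C7 and the state of the ether link. In the calculation, 24% into the stretch of the path in which the bonds change, the electronic energy at B3LYP-D3(BJ)/def2-SVP in the gas phase stands at 28.1 kcal/mol above the minimum at the reactant end of the path; C8-C7 is 2.59 Å long (bond order 0.08), O4-C3 is 1.83 Å long (0.63).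

Where is the summit itself? The computed path shows that the transition state lies at 55% of the stretch of the path in which the bonds change.

What remains to look at is the product side, where the same two atom pairs are read again. Close to the end of the stretch, 98% into the stretch of the path in which the bonds change, the electronic energy at B3LYP-D3(BJ)/def2-SVP in the gas phase stands at 22.6 kcal/mol above the minimum at the reactant end of the path; C8-C7 is 1.69 Å long (bond order 0.86), O4-C3 is 2.58 Å long (0.02).

As for the sequence of the two sigma bonds, along the path O4-C3 changes before C8-C7.

Now the height. The path's own summit corresponds to a barrier of 36.4 kcal/mol in electronic energy above the minimum at the reactant end of the path at B3LYP-D3(BJ)/def2-SVP in the gas phase. A single-point energy on the same geometries yields a barrier of 44.1 kcal/mol in electronic energy above the minimum at the reactant end of the path at ωB97M-V/def2-TZVP//B3LYP-D3(BJ)/def2-SVP in the gas phase.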